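What catches the eye at once in `c1(-n2ccccc2=O)ccc(cc1)C(N[C@H]1CCC[C@@H:7]1NC(c1ccc(cc1F)Cl)=O)=O.[N:2]1(C(=O)c2c(C1=O)cccc2)[O:5]>>c1(ccccn1-c1ccc(cc1)C(N[C@@H]1[C:7](NC(c2c(F)cc(cc2)Cl)=O)CCC1)=O)=O.[OH:5][N:2]1C(=O)c2ccccc2C1=O` is H7, which moves from C7 to O5. The forecaster was shown the drawings, the changing bonds, the method and what was asked, and no number. In kind, the step is a hydrogen atom transfer to the phthalimide N-oxyl radical. The substrate carries a five-membered carbon ring with an amide nitrogen on each of two neighbouring ring carbons. H7 stands on one of those carbons, C7. In the phthalimide oxyl the radical sits on O5.

The forecaster reasoned that this oxygen radical would be electrophilic. It thought the new oxygen-hydrogen bond would be relatively weak, because the oxyl radical should be somewhat stabilised, and it mistakenly gave as a second reason the imide being electron-poor, which in fact strengthens that bond. The carbon-hydrogen bond at C7 should be weakened too, since the radical left there would be tertiary and would draw on the lone pair of the amide nitrogen. The forecaster judged that the amide carbonyl would dampen that donation. It thought the donation would still suit the polar demand of the oxyl. The forecaster expected a moderate electronic barrier. It reasoned that the loss of soft motion and the stiffer, nearly linear transfer would add to that in free energy. It thought the loss of zero-point energy in the stretching mode would offset part of the addition. For the transition state, the forecaster pictured the two bonds to H7 stretched by a similar amount. H7 would sit a little nearer O5.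

Now for the calculated step. In what comes, values are gas-phase free energy (Grimme's treatment of low modes, 298 K, 1 atm), counted from the two partners' complex. A neural network potential named OrbMol v2 provided energies and structures. The potential was fitted to ωB97M-V/def2-TZVPD. Every electronic energy holds a correction from a small network taught on related steps at the potential's target DFT level. This step carries an energy of reaction of 10.2 kcal/mol between the path's two minima, where the products stay together as one complex. To get over the top it has a barrier that comes to 20.7 kcal/mol. The blind forecast of 13.0 kcal/mol for the barrier came out 7.7 kcal/mol too low. A single arrangement and conformer of the partners was followed, and a lower one may exist.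

Next come the bonds around the moving hydrogen. The radical's own nitrogen-oxygen bond appears as N2-O5 at 1.25 Å at the path's start, N2-O5 at 1.32 Å in the transition state and N2-O5 at 1.36 Å in the path's last minimum. In the reactant the breaking bond shows a C7-H7 length of 1.09 Å at the reactant end of the path. The saddle point has C7-H7 at 1.32 Å. The forecast of 1.30 Å for C7-H7 lay 0.02 Å too short. On the oxygen side, the product has H7-O5 at 1.00 Å at the product end of the path. The optimised saddle point shows an H7-O5 separation of 1.23 Å. The forecast of 1.21 Å for H7-O5 ended up 0.02 Å too short. Not drawn is a hydrogen bond at the end, from the former H7 to a carbonyl oxygen (three bonds from C7). A hydrogen bond that is not drawn joins a hydrogen on nitrogen that stays on its atom to a carbonyl oxygen (two bonds from N2) at all three points. The correction enters the electronic energy only, and the thermal terms are the potential's own.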